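`CC[C:6]#[N+:7][O-:2].CC/[CH:4]=[CH:9]/C=O`

I start with the ring. Five atoms carry the change: C6, N7, O2, C4, C9. I trace it once round: C6 to N7, N7 to O2, O2 to C4, C4 to C9, C9 back to C6. Three of these atoms come from one partner, `CC[C:6]#[N+:7][O-:2]`. There C6 is triply bonded to N7, N7 bears the positive formal charge, and O2 bears the negative one. An ethyl group hangs on C6. The other two atoms come from `CC/[CH:4]=[CH:9]/C=O`. C4 and C9 are the two carbons of its double bond. C4 holds an ethyl group. C9 holds the aldehyde group.

Now the product, `CC[C:6]1=[N:7][O:2][C@@H:4](CC)[C@@H:9]1C=O`. I read off what is new. C6-C9 forms. O2-C4 forms. These are the two new bonds, and they close the ring. Inside the ring, C6-N7 drops to a double bond and C9-C4 drops to a single bond. The formal charges on N7 and O2 are gone in the drawn product. The aldehyde group and both ethyl groups stay as they were.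

I write down my questions. Where on the path does the transition state lie? How high is it? Which of the two new bonds has come further there? Does the path hold any stop on the way?

I need conventions to go on. For bonds: charges are IAO charges and bond orders are Wiberg bond orders in the IAO basis. For energies: the level is B3LYP-D3(BJ)/def2-SVP in the gas phase and the energies are given in electronic energy, unless something else is named; a barrier is counted from the complex of the two partners.

I take the shape of the path as a whole, and the calculation finds that the path runs in one stage. I move on.

Now I go to the top of the profile and look at the two gaps that have to close, the one at the carbon end and the one at the oxygen end. In the computed path, 38% into the stretch of the path in which the bonds change, the electronic energy at B3LYP-D3(BJ)/def2-SVP in the gas phase stands at 15.0 kcal/mol above the complex of the two partners; C6-C9 is 2.22 Å long (bond order 0.27), O2-C4 is 2.20 Å long (0.27). On my question of where the saddle lies, the transition state comes at 38% of the stretch of the path in which the bonds change. As for its character, judged by how far the bond changes have come, the transition state is early. On my question about the two new bonds, at the transition state, O2-C4 and C6-C9 are about equally far along.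

The height is next. The climb comes out as a 15.0 kcal/mol barrier in electronic energy above the complex of the two partners at B3LYP-D3(BJ)/def2-SVP in the gas phase. A single-point energy on the same geometry gives a 16.6 kcal/mol barrier in electronic energy above the complex of the two partners at ωB97M-V/def2-TZVP//B3LYP-D3(BJ)/def2-SVP in the gas phase.

I go past the top now. What to watch on the product side is again the same two contacts, their lengths and their bond orders, and where the energy stands against the starting complex. Further along, 77% into the stretch of the path in which the bonds change, the electronic energy at B3LYP-D3(BJ)/def2-SVP in the gas phase stands at 3.9 kcal/mol below the complex of the two partners; C6-C9 is 1.77 Å long (bond order 0.77), O2-C4 is 1.85 Å long (0.67).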